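In `[CH:2]#[C:4]c1n(c(=O)[nH]c(c1)=O)[C@H]1O[C@@H]([C@H]([C@H]1O)O)CO.c1c(ccc(c1)C[N:7]=[N+:8]=[N-:9])F>>c1([nH]c(=O)cc(n1[C@H]1O[C@H](CO)[C@@H](O)[C@H]1O)-[c:4]1[cH:2][n:9][n:8][n:7]1Cc1ccc(F)cc1)=O`, which new bond is the shorter one at the saddle point, C2-N9 or C4-N7? This is a cycloaddition of an azide to a terminal alkyne that gives the 1,5-triazole.

Begin with the drawn structures. In the substrate, C2 is the alkyne carbon that carries hydrogen, and C4 is bonded to a carbon of the neighbouring ring. That ring has six members, two of them nitrogens, and it bears two carbonyl groups. The ring carbon attached to the alkyne sits next to the nitrogen that carries the sugar. In the fluorobenzyl azide, N7 carries the benzylic carbon, N8 is the middle nitrogen and N9 is the terminal one.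

C2-N9 forms and C4-N7 forms. The product carries a new five-membered ring with three nitrogens. C4-N7 joins the two atoms that bear substituents, while C2-N9 joins the hydrogen-bearing carbon to the unsubstituted terminal nitrogen. Does that difference show up in the distances at the transition state? And what becomes of C2-C4, the triple bond of the alkyne, and of N7-N8 and N8-N9, drawn as double bonds in the azide? The neural network potential OrbMol v2 produced both energies and geometries. The potential was trained to match ωB97M-V/def2-TZVPD. A small network taught on related steps at the potential's target DFT level corrected geometries and energies alike.

C2-N9 in the transition structure, 2.07 Å, is shorter than C4-N7, 2.18 Å. For scale, the new ring has a C2-N9 length of 1.36 Å at the end of the path and C4-N7 at 1.35 Å at the end of the path.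

How much bonding do the distances at the transition state carry? GFN2-xTB provided both the charges and the Wiberg bond orders. The forming bonds show a bond order of 0.31 for C2-N9 at the saddle point and a bond order of 0.21 for C4-N7. The alkyne unit has a bond order of 2.52 for C2-C4. The azide chain has a bond order of 1.51 for N7-N8 and a bond order of 2.02 for N8-N9.

How high is the climb to this structure? Barriers are counted from the two partners' complex, as gas-phase electronic energy. The step carries a 24.5 kcal/mol barrier. A single arrangement and conformer of the partners was followed, and a lower one may exist.

And the energy of the step overall? The calculation gives a -68.8 kcal/mol reaction energy, from one end of the path to the other.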